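Notes to self, cyclobutenone with a difluoromethyl group. The reaction as drawn: `O=[C:4]1[CH:3]=[C:2](C(F)F)[CH2:6]1>>O=[C:4]=[CH:3][C:2](C(F)F)=[CH2:6]`. Left side first. The ring has four atoms. C4 carries the carbonyl oxygen, C3 has one hydrogen, C2 bears the difluoromethyl group, and C6 is a methylene. C3 and C2 share the ring double bond, and C6 closes the ring by its bond to C4. That puts the carbonyl carbon on one end of the bond in question and the methylene on the other. The difluoromethyl group stands on neither end: C2 is a neighbour of C6 and of C3.

Now across the arrow. One bond breaks: C4-C6 is lost and the ring is gone. C4-C3 rises to a double bond, which leaves the oxygen on a chain of two cumulated double bonds. C2-C6 rises to a double bond too, giving a methylene end on C2. C3-C2 drops to a single bond. As drawn, from left to right, this step is an electrocyclic ring opening of a cyclobutenone to a vinylketene.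

What is open: how high is the saddle point between these two structures, where does the open chain lie relative to the ring, and how far do those numbers differ from level to level? The saddle point and the minima on both sides were optimised at B3LYP-D3(BJ)/def2-SVP; each other level here is a single point on those geometries.

What follows is electronic energy at B3LYP-D3(BJ)/def2-SVP in the gas phase, with each barrier counted from the reactant at its lowest located minimum, wherever nothing else is named. For the ring opening, the geometry's own level gives a barrier of 25.2 kcal/mol in electronic energy above the reactant at its lowest located minimum at B3LYP-D3(BJ)/def2-SVP in the gas phase. Between the two ends the calculation has a reaction energy of -7.1 kcal/mol in electronic energy between the reactant and the product, each at its lowest located minimum at B3LYP-D3(BJ)/def2-SVP in the gas phase.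

Next, the same functional with another basis set, B3LYP-D3(BJ)/def2-TZVP. The ring opening now comes out with a barrier of 24.1 kcal/mol in electronic energy above the reactant at its lowest located minimum at B3LYP-D3(BJ)/def2-TZVP//B3LYP-D3(BJ)/def2-SVP in the gas phase. For the two ends there is a reaction energy of -9.1 kcal/mol in electronic energy between the reactant and the product, each at its lowest located minimum at B3LYP-D3(BJ)/def2-TZVP//B3LYP-D3(BJ)/def2-SVP in the gas phase. Set against B3LYP-D3(BJ)/def2-SVP, B3LYP-D3(BJ)/def2-TZVP//B3LYP-D3(BJ)/def2-SVP lowers the barrier, counted from the reactant at its lowest located minimum, by 1.1 kcal/mol; both barriers are in electronic energy in the gas phase.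

Then another functional with its own basis set, M06-2X/6-31G(d). Here the saddle point stands at a barrier of 29.0 kcal/mol in electronic energy above the reactant at its lowest located minimum at M06-2X/6-31G(d)//B3LYP-D3(BJ)/def2-SVP in the gas phase. The two ends are separated by a reaction energy of -4.0 kcal/mol in electronic energy between the reactant and the product, each at its lowest located minimum at M06-2X/6-31G(d)//B3LYP-D3(BJ)/def2-SVP in the gas phase. Set against B3LYP-D3(BJ)/def2-SVP, M06-2X/6-31G(d)//B3LYP-D3(BJ)/def2-SVP raises the barrier, counted from the reactant at its lowest located minimum, by 3.8 kcal/mol; both barriers are in electronic energy in the gas phase.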